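`C1COC([CH2:9][OH:4])O1.C1CC1[CH:7]=[O:3]>>C1COC([CH:9]=[O:4])O1.C1CC1[CH2:7][OH:3]`

`COC(OC)[CH2:9][OH:4].C1CC1[CH:7]=[O:3]>>COC(OC)[CH:9]=[O:4].C1CC1[CH2:7][OH:3]`

Taken from left to right as drawn, each of the two reactions is an uncatalysed transfer of two hydrogens from an alcohol to a carbonyl group.

The two reactions differ in one group on C9: in the 1,3-dioxolan-2-yl member it is a five-membered ring, in which one carbon bears two oxygens joined through a two-carbon bridge, and in the dimethoxymethyl member it is a carbon bearing two separate methoxy groups. The left-hand side of each reaction holds two molecules. One is an alcohol in which C9 bears this group, the hydroxyl oxygen O4 with its hydrogen H4, and the hydrogen H9. The other is cyclopropanecarbaldehyde, with the carbonyl carbon C7 double-bonded to O3. The right-hand side holds an aldehyde, with the changed group on the carbonyl carbon C9, and cyclopropylmethanol, in which C7 bears the former H9 and O3 bears the former H4. In both reactions, H9-C7 forms and H4-O3 forms, while H9-C9 breaks and O4-H4 breaks. C9-O4 rises to a double bond, and C7-O3 drops to a single bond. On each side the changed group is bonded directly to C9, an atom whose bonds change. The molecule that holds C7 and O3 carries no part of that group on either side.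

Both reaction energies are defined alike: the difference between the separate, relaxed molecules of the two sides, with the left-hand side subtracted; only the kind of energy changes; level and medium stay B3LYP-D3(BJ)/def2-SVP and the gas phase; lower means further towards the negative; at 1.0 kcal/mol or less apart, two reaction energies are too close to call; the four numbers rest on the structures optimised at B3LYP-D3(BJ)/def2-SVP, on which the harmonic frequencies are computed at the same level; the zero-point-corrected energy of a molecule is its electronic energy together with what its harmonic vibrations hold at absolute zero.

The 1,3-dioxolan-2-yl member's reaction energy in electronic energy amounts to 9.7 kcal/mol, the dimethoxymethyl member's to 8.7 kcal/mol: a difference of 1.0 kcal/mol, too close to call.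

The reaction energies in the zero-point-corrected energy are 9.3 kcal/mol (the 1,3-dioxolan-2-yl member) and 8.2 kcal/mol (the dimethoxymethyl member); the difference comes to 1.1 kcal/mol, and the lower value belongs to the dimethoxymethyl member.

Subtracting the 1,3-dioxolan-2-yl member's reaction energy from the dimethoxymethyl member's gives the energy of a formal exchange: the dimethoxymethyl member's reaction forwards, the 1,3-dioxolan-2-yl member's backwards.

The shifts from electronic energy to the zero-point-corrected energy are -0.4 kcal/mol (the 1,3-dioxolan-2-yl member) and -0.5 kcal/mol (the dimethoxymethyl member); the difference reads -1.0 kcal/mol in electronic energy and -1.1 kcal/mol in the zero-point-corrected energy and so changes by 0.1 kcal/mol.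

For this class the count runs over 242 pairs, which draw on 215 reactions: a reaction energy shifts by 0.3 kcal/mol in the median, a difference by 0.2 kcal/mol (sizes only); eight in ten differences change by 0.4 kcal/mol at most; ranking is possible in electronic energy for 153 pairs: in the zero-point-corrected energy the ranking comes out the same in 145, opposite in none, too close to call in 8; the pairs counted for the class include this pair.

On a further pair from this class, take the difference in the zero-point-corrected energy to be its value in electronic energy: within 0.4 kcal/mol of that value eight times out of ten; in 145 of the 153 ranked pairs the lower member stays the same; for a single reaction energy the median shift is 0.3 kcal/mol: above a difference's 0.2 kcal/mol, yet under twice that; what is measured is the change of the kind of energy, not the error of the harmonic treatment.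

Carried over unchanged, this pair's difference would be off by 0.1 kcal/mol, within the 0.4 kcal/mol allowed; no ranking can be given in electronic energy; in the zero-point-corrected energy the dimethoxymethyl member is the lower.

How often such an estimate holds was counted on some computed cases of the class; for further cases it may hold less often.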